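The 3-furyl compound is a four-membered ring ketone with a carbon-carbon double bond inside the ring: `C[C@@H:2]1[C:4](=O)[CH:7]=[C:3]1c1ccoc1`. In the ring, C4 is the carbonyl carbon, C2 carries a methyl group, and C7 and C3 are the two alkene carbons. C3 carries the 3-furyl group. The second compound has a pentafluorophenyl group on C3 in its place: `C[C@@H]1C(=O)C=C1c1c(F)c(F)c(F)c(F)c1F`. The 3-furyl group is a five-membered ring with one oxygen atom in it; the pentafluorophenyl group is a six-membered carbon ring with a fluorine on each of its five free carbons. The methyl group and the ring stay as they were.

The labelled reaction is `C[C@@H:2]1[C:4](=O)[CH:7]=[C:3]1c1ccoc1>>C/[CH:2]=[C:3](/c1ccoc1)[CH:7]=[C:4]=O`. C4-C2 breaks and the ring opens to a chain with a ketene at one end. As drawn, C4-C7 rises to a double bond, C3-C2 rises to a double bond, and C7-C3 drops to a single bond. C3 gains and loses no bond of its own, yet both its ring bonds change, and it stands next to C2, one end of the bond that breaks. The changed group therefore sits right beside the action.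

What does the swap do to the barrier? What does it do at the transition state, and where does the step end?

For the energies, the level here is ωB97M-V/def2-TZVP//B3LYP-D3(BJ)/def2-SVP in the gas phase and the kind of energy electronic energy, save where another is named; a barrier is measured from the reactant at its lowest located minimum. On the barrier, going from the pentafluorophenyl member to the 3-furyl member lowers the barrier in electronic energy above the reactant at its lowest located minimum at ωB97M-V/def2-TZVP//B3LYP-D3(BJ)/def2-SVP in the gas phase by 1.5 kcal/mol, from 33.7 kcal/mol to 32.2 kcal/mol.

Now the transition states. For the bonds and charges, bond orders are Wiberg bond orders in the IAO basis and charges are IAO charges, at B3LYP-D3(BJ)/def2-SVP. The bond to ask about is C4-C2, the one drawn as breaking, along with the charge on C4. At these two points, the two members are about the same in the share of its change in bond order that C4-C2 has made and the charge on C4, all at the transition state.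

What about the other end of that bond, the atom joined to the carbon that carries the group? The calculation shows C2 with a charge of -0.21 e at the transition state of the 3-furyl member and C2 with a charge of -0.19 e at the transition state of the pentafluorophenyl member.

Then the end of the step, the open chain set against the closed ring. Here the reaction energy in electronic energy between the reactant and the product, each at its lowest located minimum at ωB97M-V/def2-TZVP//B3LYP-D3(BJ)/def2-SVP in the gas phase for the 3-furyl member, 2.5 kcal/mol, is higher than that for the pentafluorophenyl member, 1.3 kcal/mol.

Last, the two barriers once more, to lay beside the first pair: the barrier in electronic energy above the reactant at its lowest located minimum at B3LYP-D3(BJ)/def2-SVP in the gas phase for the 3-furyl member, 29.3 kcal/mol, is lower than that for the pentafluorophenyl member, 30.7 kcal/mol.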